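Notes for later, the trifluoromethyl member: `C[C:6]1([C:9](=O)C(F)(F)F)[CH:8]=[CH:3][CH:1]=[CH:5]1>>C[C:6]1=[CH:5][CH:1]=[CH:3][C@@H:8]1[C:9](=O)C(F)(F)F`

The 4-bromophenyl member: `C[C:6]1([C:9](=O)c2ccc(Br)cc2)[CH:8]=[CH:3][CH:1]=[CH:5]1>>C[C:6]1=[CH:5][CH:1]=[CH:3][C@@H:8]1[C:9](=O)c1ccc(Br)cc1`

Taken from left to right as drawn, the one reaction is a [1,5]-sigmatropic shift of an acyl group around a cyclopentadiene ring and so is the other.

Common to both members: the left-hand side is one molecule, a five-membered carbon ring running C6, C8, C3, C1, C5, with double bonds between C8 and C3 and between C1 and C5. C6 is the ring's quaternary carbon, carrying a methyl group and the carbonyl carbon C9. The right-hand side is again one molecule with a five-membered carbon ring. There C8 carries C9 and one hydrogen, and the methyl group is all that C6 carries outside the ring.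

Reading across the arrow, the new bond is C9-C8, and C9-C6 is lost. Inside the ring, C6-C5 rises to a double bond and so does C3-C1, while C8-C3 drops to a single bond and so does C1-C5.

The changed group is the one on C9: a trifluoromethyl group in the trifluoromethyl member, a 4-bromophenyl group in the 4-bromophenyl member. Either way it sits directly on C9, an atom whose bonds change. On the left-hand side C9 links it to C6; on the right-hand side C9 links it to C8. In the 4-bromophenyl member the bromine stands further off, para to the ring carbon attached to C9.

Two reaction energies within 1.0 kcal/mol of each other are too close to call; otherwise the more negative one is named as the lower; both reaction energies are defined alike: the difference between the reactant and the product, each at its lowest located minimum, with the left-hand side subtracted; at neither level is a structure relaxed again: reactants and products stand as optimised at B3LYP-D3(BJ)/def2-SVP; what is compared throughout is the electronic reaction energy in the gas phase.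

At B3LYP-D3(BJ)/def2-SVP the reaction energy of the trifluoromethyl member is -3.2 kcal/mol and that of the 4-bromophenyl member -4.9 kcal/mol; the difference comes to 1.7 kcal/mol, and the lower value belongs to the 4-bromophenyl member.

The reaction energies at B3LYP-D3(BJ)/def2-TZVP are -3.4 kcal/mol (the trifluoromethyl member) and -5.2 kcal/mol (the 4-bromophenyl member); the 4-bromophenyl member's reaction energy is the lower of the two, by 1.8 kcal/mol.

Run the 4-bromophenyl member's reaction forwards and the trifluoromethyl member's backwards, on paper: the energy of that exchange is the 4-bromophenyl member's reaction energy less the trifluoromethyl member's.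

From B3LYP-D3(BJ)/def2-SVP to B3LYP-D3(BJ)/def2-TZVP, -0.2 kcal/mol is the shift of the trifluoromethyl member's reaction energy and -0.3 kcal/mol that of the 4-bromophenyl member's; the difference was -1.7 kcal/mol and becomes -1.8 kcal/mol: a change of 0.1 kcal/mol.

Within the class (155 counted pairs from 129 reactions), this change of level shifts a reaction energy by 0.5 kcal/mol and the difference within a pair by 0.2 kcal/mol, median sizes; in eight pairs out of ten the difference changes by at most 0.5 kcal/mol; a lower member is named at B3LYP-D3(BJ)/def2-SVP in 78 pairs; at B3LYP-D3(BJ)/def2-TZVP that member stays lower in 73, gives way in none, and the call is too close in 5; that count includes this pair.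

Looking ahead to the next pair of this class, estimate the difference at B3LYP-D3(BJ)/def2-TZVP by the one at B3LYP-D3(BJ)/def2-SVP; eight times out of ten the two lie within 0.5 kcal/mol; the ranking is kept in 73 of 78 ranked pairs; one reaction energy alone shifts by 0.5 kcal/mol in the median, at least double the 0.2 kcal/mol of a difference; the accuracy of either level is not what these counts test.

Held against that rule, this pair's difference changes by 0.1 kcal/mol, within the rule's 0.5 kcal/mol; the ranking is the same both times: the 4-bromophenyl member lies lower at B3LYP-D3(BJ)/def2-SVP and at B3LYP-D3(BJ)/def2-TZVP.

How often such an estimate holds was counted on some computed cases of the class; for further cases it may hold less often.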